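`CCOC(=O)/[CH:6]=[CH:2]/[O:8][CH2:4][C:5]#[CH:9]`

I start with what stays put. Both molecules carry the same chain of six reacting atoms: C6, C2, O8, C4, C5 and C9, in that order. I write out the ethoxycarbonyl reaction: `CCOC(=O)/[CH:6]=[CH:2]/[O:8][CH2:4][C:5]#[CH:9]>>CCOC(=O)[C@H:6]([CH:9]=[C:5]=[CH2:4])[CH:2]=[O:8]`. Now the dimethoxymethyl reaction: `COC(OC)/[CH:6]=[CH:2]/[O:8][CH2:4][C:5]#[CH:9]>>COC(OC)[C@@H:6]([CH:9]=[C:5]=[CH2:4])[CH:2]=[O:8]`. I read the same changes off both drawings. C6-C9 forms. O8-C4 breaks. C2-O8 rises to a double bond. C4-C5 rises to a double bond. C6-C2 drops to a single bond. C5-C9 drops from a triple to a double bond.

Now the one thing I changed. It is the group on C6. One member has an ethoxycarbonyl group there, the other a dimethoxymethyl group. C6 gains a bond in this step. The change sits right on a reacting atom. The breaking bond lies further down the chain.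

I put down what is open. How high is each barrier? How far has each bond come at the transition state? What charge sits on C6? Where does each step end?

The barrier comes next, and I need my ground rules for it. Barriers are counted from the reactant at its lowest located minimum; unless something else is named they are given in electronic energy, in the gas phase, at ωB97M-V/def2-TZVP//B3LYP-D3(BJ)/def2-SVP. Now the swap of groups: from the ethoxycarbonyl member to the dimethoxymethyl member the barrier in electronic energy above the reactant at its lowest located minimum at ωB97M-V/def2-TZVP//B3LYP-D3(BJ)/def2-SVP in the gas phase goes down by 4.0 kcal/mol, from 34.7 kcal/mol to 30.7 kcal/mol.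

I turn to the transition states. Charges are IAO charges and bond orders are Wiberg bond orders in the IAO basis, at B3LYP-D3(BJ)/def2-SVP. Is each one close to its reactant or close to its product? The transition state is early in both members. I ask about C6-C9, the bond at the atom with the group. Then I ask about O8-C4, further down the chain. I also want the charges on the other reacting atoms. The two members are about the same in the share of its change in bond order that C6-C9 has made, the share of its change in bond order that O8-C4 has made, the charge on O8, the charge on C4 and the charge on C9, all at the transition state.

That leaves C6 itself, the atom that holds the group. What charge does it carry in each member? The charge on C6 at the transition state of the ethoxycarbonyl member, -0.23 e, is more negative than that at the transition state of the dimethoxymethyl member, -0.19 e.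

Now I go to the end of the path. Both products are drawn, and I want their energies against the reactants. The reaction energy in electronic energy between the separate, relaxed molecules of the two sides at ωB97M-V/def2-TZVP//B3LYP-D3(BJ)/def2-SVP in the gas phase for the ethoxycarbonyl member, -15.7 kcal/mol, is higher than that for the dimethoxymethyl member, -23.1 kcal/mol.

One more pair of barriers remains for me to set side by side. The barrier in electronic energy above the reactant at its lowest located minimum at B3LYP-D3(BJ)/def2-SVP in the gas phase for the ethoxycarbonyl member, 30.2 kcal/mol, is higher than that for the dimethoxymethyl member, 25.5 kcal/mol.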